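`[CH2:7]=[O+:4][O-:9].CN(C)[CH:1]=[CH2:5]`

A dimethylamino group stands on C1 of the alkene, while C5, the other alkene carbon, and C7, the carbon of the dipole, each carry two hydrogens, in the reaction as drawn: `[CH2:7]=[O+:4][O-:9].CN(C)[CH:1]=[CH2:5]>>CN(C)[C@@H:1]1[O:9][O:4][CH2:7][CH2:5]1`. The step drawn here, read from left to right, is a 1,3-dipolar cycloaddition of a carbonyl oxide to an alkene. The left side holds two separate molecules. The carbonyl oxide is a chain of C7, O4 and O9, with a formal positive charge on O4 and a formal negative charge on O9. The alkene carries its nitrogen directly on the double bond. The right side holds one neutral molecule, a saturated five-membered ring with two adjacent oxygen atoms and a dimethylamino substituent. Two bonds form: C7-C5 joins the two methylene carbons, and O9-C1 joins the terminal oxygen to the carbon that bears nitrogen. C7-O4 drops to a single bond, and C5-C1 drops to a single bond. In the product, C1 holds nitrogen, O9, C5 and one hydrogen, and it is drawn with a defined configuration. By reaction energy is meant the difference between the separate, relaxed molecules of the two sides; all energies are electronic energies in the gas phase; the geometries come from B3LYP-D3(BJ)/def2-SVP and stay the same at both levels. This step's reaction energy reads -67.0 kcal/mol at B3LYP-D3(BJ)/def2-SVP and -60.2 kcal/mol at B3LYP-D3(BJ)/def2-TZVP, a shift of +6.8 kcal/mol. In this class, with 241 steps counted, the shift has a median of +7.1 kcal/mol, eight of ten from +6.5 kcal/mol to +8.1 kcal/mol; this step is among those counted and lies inside that span. With a further step of this class in hand, the class's rule gives its reaction energy at B3LYP-D3(BJ)/def2-TZVP as the one at B3LYP-D3(BJ)/def2-SVP plus 7.1 kcal/mol, allowing 1.0 kcal/mol, as far as that span reaches from the median; the margin is on the shift between the two levels alone, not on how accurate either level is. On this step: -67.0 kcal/mol plus 7.1 kcal/mol gives -59.9 kcal/mol, against -60.2 kcal/mol at B3LYP-D3(BJ)/def2-TZVP; the difference, 0.3 kcal/mol, is inside the margin. For steps of this kind the more reliable ωB97M-V/def2-TZVP puts the reaction energy about 11 kcal/mol lower than B3LYP-D3(BJ)/def2-TZVP does, which would make it about -71 kcal/mol for this step.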